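Which bonds of the oxygen-bridged reactant change in the step `N#C[C:4]1=[C:1](c2ccc(C(F)(F)F)cc2)[C@@H:2]2O[C@H:5]1[CH:8]=[CH:9]2>>N#C[c:4]1[c:1](-c2ccc(C(F)(F)F)cc2)[cH:2]o[cH:5]1.[CH:9]#[CH:8]`, and how does this step stand among the steps of its class?

The answer starts at the reacting atoms of `N#C[C:4]1=[C:1](c2ccc(C(F)(F)F)cc2)[C@@H:2]2O[C@H:5]1[CH:8]=[CH:9]2`. C1 carries a phenyl ring with a trifluoromethyl group at its para position, C4 carries a cyano group, and a double bond joins these two carbons. C2, next to C1, and C5, next to C4, each carry one hydrogen and the bridging oxygen. C8 and C9 each carry one hydrogen and are joined by a double bond.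

As drawn, from left to right, this step is a retro-Diels-Alder loss of an alkyne from a 7-oxanorbornadiene to a furan.

The carbon skeleton of the reactant is a six-membered ring spanned by one oxygen atom. One reactant molecule gives two product molecules. Two bonds break, C2-C9 and C5-C8, and no pair of atoms that is apart in the reactant is bonded in a product. C2-C1 rises to a double bond, and C4-C5 likewise rises to a double bond. C1-C4 drops to a single bond. C8-C9, a double bond in the reactant, is a triple bond in the product. The first product, the furan `N#C[c:4]1[cH:5]o[cH:2][c:1]1-c1ccc(C(F)(F)F)cc1`, is a five-membered ring of four carbons and one oxygen. In it, C1 and C4 are the two carbons with substituents, and C2 and C5 are the two carbons bonded to the oxygen. The second product, acetylene `[CH:9]#[CH:8]`, consists of C8 and C9 with one hydrogen on each.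

Reaction energies are differences between the separate, relaxed molecules of the two sides; the comparison is of electronic energies in the gas phase; both levels are run on one set of geometries, from B3LYP-D3(BJ)/def2-SVP. At B3LYP/def2-SVP this step's reaction energy is 13.3 kcal/mol; at B3LYP-D3(BJ)/def2-SVP it is 19.2 kcal/mol, a shift of +5.9 kcal/mol. Among the 242 steps counted for this class, shifts run from +5.5 kcal/mol to +10.2 kcal/mol in eight cases of ten, with a median of +7.0 kcal/mol; this step is among those counted and lies inside that span. As to a further step of the class, the class's rule gives its reaction energy at B3LYP-D3(BJ)/def2-SVP as the one at B3LYP/def2-SVP plus 7.0 kcal/mol, usually to within 3.2 kcal/mol (how far the span above reaches from its median); that margin is on the change of level alone. This step by the rule: 13.3 kcal/mol plus 7.0 kcal/mol comes to 20.3 kcal/mol, against 19.2 kcal/mol at B3LYP-D3(BJ)/def2-SVP; 1.1 kcal/mol apart, inside the margin.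

How often such an estimate holds was counted on some computed cases of the class; for further cases it may hold less often.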